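`COC(=O)[C:3](/[CH:6]=[N:1]/c1cccnc1)=[N+:2]=[N-:5]`

A methyl ester group sits on C3, the carbon of the diazo unit, and the neighbouring carbon C6 bears one hydrogen and a double bond to the imine nitrogen N1, which carries a pyridine ring through a ring carbon beta to the pyridine nitrogen: `COC(=O)[C:3](/[CH:6]=[N:1]/c1cccnc1)=[N+:2]=[N-:5]>>COC(=O)[c:3]1[cH:6][n:1](-c2cccnc2)[n:5][n:2]1`. The step drawn here, read from left to right, is a ring closure of an alpha-diazoimine to a 1,2,3-triazole. Apart from its pyridine ring, the reactant `COC(=O)[C:3](/[CH:6]=[N:1]/c1cccnc1)=[N+:2]=[N-:5]` is an open chain, and its diazo unit runs from C3 through N2 to the terminal N5, with a formal positive charge on N2 and a formal negative charge on N5. The product `COC(=O)[c:3]1[cH:6][n:1](-c2cccnc2)[n:5][n:2]1` has no formal charges; it is built around a five-membered ring of two carbons and three nitrogens, and it contains the same atoms as the reactant. In ring order the atoms are C3, C6, N1, N5 and N2, with N2 bound back to C3. The one new bond on the product side is N1-N5, between the imine nitrogen and the terminal diazo nitrogen. On the product side no connection of the reactant is gone. In a Kekulé form of the ring, N1-C6 and C3-N2 drop to single bonds and C6-C3 rises to a double bond. The nitrogen N1 then has three single bonds, to C6, to N5 and to the pyridine ring. By reaction energy is meant the difference between the reactant and the product, each at its lowest located minimum; the comparison is of electronic energies in the gas phase; both levels are run on one set of geometries, from B3LYP-D3(BJ)/def2-SVP. This step's reaction energy is -12.7 kcal/mol at B3LYP-D3(BJ)/def2-SVP and -17.4 kcal/mol at ωB97M-V/def2-TZVP; the shift is -4.7 kcal/mol. Among the 92 steps counted for this class, the shift has a median of -4.5 kcal/mol, eight of ten from -5.7 kcal/mol to -3.9 kcal/mol; among those counted, this step lies inside that span. For a further step in this class, the reaction energy at ωB97M-V/def2-TZVP is estimated as the one at B3LYP-D3(BJ)/def2-SVP less 4.5 kcal/mol; 1.2 kcal/mol is the margin, that span's farthest reach from its median; it is the shift's spread that the margin measures: how near either level comes to the true value is another matter. On this step: -12.7 kcal/mol less 4.5 kcal/mol gives -17.2 kcal/mol, against -17.4 kcal/mol at ωB97M-V/def2-TZVP; the two values lie 0.2 kcal/mol apart, inside the margin.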